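The question is how far along its path the saddle point of this step lies, and where that places the step among the steps of its class.

At the reactant end of the path, before any bond has started to change, the two partners are still separate molecules. One is `C=C[C:7](=[O:8])[CH:1]=[CH2:3]`, divinyl ketone: the carbonyl carbon C7 carries the oxygen O8 and two vinyl groups. One of these vinyl groups takes part in the reaction. Its inner carbon C1, bearing one hydrogen, sits on C7, and its outer carbon C3 is a methylene end. The other vinyl group stays on C7 throughout. The second partner is `C[C:5]1=[CH:6]C1`, a cyclopropene whose ring has three atoms: the alkene carbons C5 and C6 and one methylene carbon. C5 bears a methyl group, and C6 bears one hydrogen.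

The reaction as drawn is `C=C[C:7]([CH:1]=[CH2:3])=[O:8].C[C:5]1=[CH:6]C1>>C=C[C:7]1=[CH:1][CH2:3][C@H:6]2C[C@@:5]2(C)[O:8]1`. As drawn, from left to right, this step is a hetero-Diels-Alder reaction of a heterodiene with an alkene.

The heterodiene is the chain of O8, C7, C1 and C3, and the alkene is the pair C5 and C6. Each end of the chain meets one alkene carbon. The new bond C3-C6 forms between the methylene end and the hydrogen-bearing alkene carbon. The new bond O8-C5 forms between the oxygen and the methyl-bearing alkene carbon. Two bonds form, and no bond breaks outright. Four bonds change their order instead. C3-C1 drops to a single bond. C7-O8 drops to a single bond. C6-C5 drops to a single bond and stays in the three-membered ring. C1-C7 rises to a double bond.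

The product is `C=C[C:7]1=[CH:1][CH2:3][C@H:6]2C[C@@:5]2(C)[O:8]1`. It has a six-membered ring made of O8, C7, C1, C3, C6 and C5, and the three-membered ring is fused to it through the two former alkene carbons. In this product C5 carries the oxygen and the methyl group, C7 carries the remaining vinyl group, and C3 is a ring methylene. At the saddle point the reacting atoms form a ring of six atoms, and the transition state is endo.

Counted from the complex of the two partners, the energies are electronic, at B3LYP-D3(BJ)/def2-SVP in the gas phase; how far a bond has come is measured by the share made of its change in Wiberg bond order from end to end of the path. This step's barrier is 9.2 kcal/mol and its reaction energy -51.4 kcal/mol. The saddle point in numbers: C3-C6 2.14 Å (bond order 0.36) and O8-C5 2.35 Å (bond order 0.17). 26%: so far, on the mean, the two forming bonds have come at the saddle point; over 165 steps of the class, computed alike, the median is 35%, and the middle eight tenths run from 28% to 42%: this step lies under the lower end of that span. These steps split at their median reaction energy, -29.0 kcal/mol: the more downhill half has its saddle points at a median of 30%, the other half at 39%: in this class the bonds have come less far at the saddle points of the more downhill steps; this step is of the more downhill half. Three classes computed alike, in the order of their median reaction energies, each with that median and with the median of how far the bonds have come at its saddle points: 123 steps of the kind a 1,3-dipolar cycloaddition of an azomethine ylide to an alkyne: -67.2 kcal/mol, 21%; this step's own class, 165 steps: -29.0 kcal/mol, 35%; 32 steps of the kind a [2+2] cycloreversion of a cyclobutanone to a ketene and an alkene: +22.7 kcal/mol, 52%. Over the steps of this step's class the bond in C3-C6's place is the further along at the saddle point in 63 of every 100, the one in O8-C5's place in 0; in 37 the two are level or no call can be made; in this step C3-C6 is the further along. Eight of ten or more of the steps of this step's class keep within 7 points of its median; allow for as much on a next step of the class; less far the more downhill that next step is.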